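Student: In `C[C:4](N)([O:8]O)[CH:7](N)[OH:6]>>C[C:4](N)([OH:6])[CH:7](N)[O:8]O`, which bonds change, what barrier does the step have, and how far and in which direction is that barrier corrected?

Tutor: Begin with the groups as drawn. C4 bears a methyl group, an amino group and a hydroperoxy group, bound through O8, whose second oxygen carries a hydrogen. Its neighbour C7 bears an amino group, one hydrogen and a hydroxyl group with O6 as its oxygen. What changes in this step is this: two carbon-oxygen bonds form and two carbon-oxygen bonds break; the class of this step holds steps that start from one molecule, taken from two public data sets and computed anew, that share one pattern of such changes with it. For the class it counts which bonds change and which of them share an atom, nothing else in the molecule; no member has more than 9 non-hydrogen atoms.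

The reactant `C[C:4](N)([O:8]O)[CH:7](N)[OH:6]` is a single open-chain molecule, a chain of three carbons in which the two neighbouring carbons C4 and C7 each hold a nitrogen and an oxygen. Now the bonds, one by one. C4-O8 breaks, which parts C4 from the hydroperoxy group. C7-O6 breaks, which parts C7 from the hydroxyl oxygen. C4-O6 forms, and C7-O8 forms. At the saddle point the reacting atoms C4, O6, C7 and O8 form a ring of four atoms. New in the product `C[C:4](N)([OH:6])[CH:7](N)[O:8]O` are these two carbon-oxygen bonds: C4 now bears the hydroxyl group, and C7 now bears the hydroperoxy group.

Measured from the minimum at the reactant end of the path, the two barriers share one level, B3LYP-D3(BJ)/def2-SVP in the gas phase, which also gave geometries and harmonic frequencies; in this class one molecule passes through the saddle point. The energy that vibrations keep at absolute zero, the zero-point energy, differs between starting point and saddle point: that difference is added to the electronic barrier. This step's barrier: 62.3 kcal/mol in electronic energy, 59.3 kcal/mol with zero-point energy; the correction is -3.0 kcal/mol. In the 127 steps counted for this class the median correction is -3.4 kcal/mol, four in five from -4.2 kcal/mol to -2.8 kcal/mol; this step's correction lies inside that range. To estimate a further step of this class, take 3.4 kcal/mol off its electronic barrier and expect to be within 0.8 kcal/mol, as for at least four in five counted steps. Here: 58.9 kcal/mol with the median correction, 59.3 kcal/mol by the calculation: 0.4 kcal/mol apart, inside the margin.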